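`C1CO[B:4]([CH:3]2CC2)O1.C1CC1[C:8](=[O:5])[OH:6]`

Let us look at what is drawn. On the left, boron B4 sits in a five-membered ring, bonded to two ring oxygens and to C3, a carbon of a cyclopropyl ring. Its partner is a carboxylic acid: C8 carries a cyclopropyl ring, the carbonyl oxygen O5 and the hydroxyl oxygen O6, and H6 sits on O6. We write the whole step as `C1CO[B:4]([CH:3]2CC2)O1.C1CC1[C:8](=[O:5])[OH:6]>>C1CO[B:4]([O:5][C:8](C2CC2)=[O:6])O1.C1C[CH2:3]1`. The step drawn here, read from left to right, is a protonolysis of a carbon-boron bond by a carboxylic acid through a six-membered ring.

Reading the two sides, we see that B4-O5 forms, C3-H6 forms, B4-C3 breaks and H6-O6 breaks. In the drawing, C8-O5 drops to a single bond and O6-C8 rises to a double bond. At the transition state the reacting atoms form a ring of six atoms.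

From the structures alone, how high should this climb be? The forecaster reasoned that a ring of six atoms should ease the climb against direct attack by the hydroxyl oxygen. It thought the two ring oxygens would make boron a weaker electrophile. It expected carbanion-like character at C3 to be more tolerable on a cyclopropyl ring. The forecaster argued that a proton moving to a saturated carbon with no second acid molecule should still be costly. For the overall energy the forecaster reasoned that a boron-oxygen bond replacing a boron-carbon bond would be a large gain. It expected a carbon-hydrogen bond replacing an oxygen-hydrogen bond to be a smaller loss. It judged the net to be clearly downhill.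

The level is ωB97M-V/def2-TZVP//B3LYP-D3(BJ)/def2-SVP in the gas phase, the energies are given in electronic energy and a barrier is counted from the separated molecules, unless something else is named. On that footing we write down a barrier that comes to 19.1 kcal/mol in electronic energy above the separated molecules at ωB97M-V/def2-TZVP//B3LYP-D3(BJ)/def2-SVP in the gas phase. Concerning the climb, the blind forecast of 32.0 kcal/mol for the barrier in electronic energy above the separated molecules at ωB97M-V/def2-TZVP//B3LYP-D3(BJ)/def2-SVP in the gas phase turned out 12.9 kcal/mol too high.

Now we walk through the kinds of energy, starting from that bare electronic figure. With zero-point energy included we have a barrier that comes to 17.5 kcal/mol in electronic energy with zero-point energy above the separated molecules at ωB97M-V/def2-TZVP//B3LYP-D3(BJ)/def2-SVP in the gas phase. Enthalpy gives a barrier that comes to 16.7 kcal/mol in enthalpy above the separated molecules at ωB97M-V/def2-TZVP//B3LYP-D3(BJ)/def2-SVP in the gas phase. The free energy of activation is the free-energy difference between the transition state and the starting point, the quantity that enters a rate expression. For the free energy we write a barrier that comes to 31.7 kcal/mol in free energy (harmonic, 1 atm) above the separated molecules at ωB97M-V/def2-TZVP//B3LYP-D3(BJ)/def2-SVP in the gas phase. Treating the low modes after Grimme yields a barrier that comes to 31.8 kcal/mol in free energy (low modes after Grimme, 1 atm) above the separated molecules at ωB97M-V/def2-TZVP//B3LYP-D3(BJ)/def2-SVP in the gas phase. The change of standard state gives a barrier that comes to 29.8 kcal/mol in free energy (harmonic, 1 M) above the separated molecules at ωB97M-V/def2-TZVP//B3LYP-D3(BJ)/def2-SVP in the gas phase. With both treatments in place we have a barrier that comes to 29.9 kcal/mol in free energy (low modes after Grimme, 1 M) above the separated molecules at ωB97M-V/def2-TZVP//B3LYP-D3(BJ)/def2-SVP in the gas phase.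

From where do we count? Up to here the zero has been the separated molecules. The other zero is the complex of the two partners. Counted from that complex, the calculation has a barrier that comes to 26.8 kcal/mol in electronic energy above the complex of the two partners at ωB97M-V/def2-TZVP//B3LYP-D3(BJ)/def2-SVP in the gas phase. From the same zero the free energy stands at a barrier that comes to 26.9 kcal/mol in free energy (harmonic, 1 atm) above the complex of the two partners at ωB97M-V/def2-TZVP//B3LYP-D3(BJ)/def2-SVP in the gas phase. The two zeros also have a distance of their own. Counted from the complex of the two partners the barrier in electronic energy at B3LYP-D3(BJ)/def2-SVP in the gas phase is 10.6 kcal/mol higher than counted from the separated molecules. One caution: in a basis of this size each partner borrows the other's basis functions once the two are close, which lowers the complex and the transition state by a few kcal/mol against the separated molecules (basis-set superposition).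

Where does the step lead? The step ends at a reaction energy that comes to -14.6 kcal/mol in electronic energy between the separate, relaxed molecules of the two sides at ωB97M-V/def2-TZVP//B3LYP-D3(BJ)/def2-SVP in the gas phase. The blind forecast of -20.0 kcal/mol for the reaction energy in electronic energy between the separate, relaxed molecules of the two sides at ωB97M-V/def2-TZVP//B3LYP-D3(BJ)/def2-SVP in the gas phase turned out 5.4 kcal/mol too low. The path shows a reaction energy that comes to -11.5 kcal/mol in electronic energy between the minima at the two ends of the path at ωB97M-V/def2-TZVP//B3LYP-D3(BJ)/def2-SVP in the gas phase. We also have a reaction energy that comes to -12.8 kcal/mol in electronic energy between the minima at the two ends of the path at B3LYP-D3(BJ)/def2-SVP in the gas phase.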